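Start with the groups around the reacting atoms in `C=[C:4](C)[N:8](N)/[N:2]=C\N`. C4 is the inner carbon of an isopropenyl group: it carries a methyl group, a double bond to a methylene end, and a single bond to N8. N8 holds three things, namely C4, a free amino group and N2. N2 is the nitrogen of a carbon-nitrogen double bond whose carbon bears a hydrogen and another amino group.

In the product `C=[C:4](C)[N:2]([CH-]N)[N:8]=[NH2+]` the isopropenyl group sits on the neighbouring nitrogen. C4-N2 forms and N8-C4 breaks, while N8 and N2 stay joined throughout. The carbon group simply shifts from one nitrogen to the next one along, and at the saddle point the reacting atoms C4, N8 and N2 make up a ring of three atoms. As drawn, the product is charge-separated: the carbon that was doubly bonded to N2 is now singly bonded to it and carries a formal negative charge, and the former amino group on N8 is now a positively charged nitrogen doubly bonded to N8.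

How high is the climb for such a shift, and how much does the number move when the same geometries are evaluated at another level? A word on conventions is needed here: energies are given in electronic energy at B3LYP-D3(BJ)/def2-SVP in the gas phase, unless something else is named, and a barrier is counted from the minimum at the reactant end of the path.

For the geometry's own level the calculation gives a barrier in electronic energy above the minimum at the reactant end of the path at B3LYP-D3(BJ)/def2-SVP in the gas phase that comes to 71.3 kcal/mol. The charge-separated product lies at a reaction energy in electronic energy between the minima at the two ends of the path at B3LYP-D3(BJ)/def2-SVP in the gas phase that comes to 29.9 kcal/mol.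

Next comes the related level that shares its basis set. Here the calculation gives a barrier in electronic energy above the minimum at the reactant end of the path at B3LYP/def2-SVP//B3LYP-D3(BJ)/def2-SVP in the gas phase that comes to 71.4 kcal/mol, and set against B3LYP-D3(BJ)/def2-SVP, B3LYP/def2-SVP//B3LYP-D3(BJ)/def2-SVP moves the barrier, counted from the minimum at the reactant end of the path, by 0.1 kcal/mol, which counts as about the same, both in electronic energy in the gas phase. For the product end it gives a reaction energy in electronic energy between the minima at the two ends of the path at B3LYP/def2-SVP//B3LYP-D3(BJ)/def2-SVP in the gas phase that comes to 30.2 kcal/mol.

The remaining level is the last to look at. For the product end the calculation gives a reaction energy in electronic energy between the minima at the two ends of the path at M06-2X/def2-TZVP//B3LYP-D3(BJ)/def2-SVP in the gas phase that comes to 28.1 kcal/mol. For the shift of the isopropenyl group itself it gives a barrier in electronic energy above the minimum at the reactant end of the path at M06-2X/def2-TZVP//B3LYP-D3(BJ)/def2-SVP in the gas phase that comes to 68.6 kcal/mol, and set against B3LYP-D3(BJ)/def2-SVP, M06-2X/def2-TZVP//B3LYP-D3(BJ)/def2-SVP lowers the barrier, counted from the minimum at the reactant end of the path, by 2.7 kcal/mol, both in electronic energy in the gas phase.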